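A: Begin with the ring of atoms in which the bonds change: at the transition state of `CC(C)(C)O[C:5]([O:1][CH2:2][CH:4]=[CH2:9])=[CH2:7]>>CC(C)(C)O[C:5](=[O:1])[CH2:7][CH2:9][CH:4]=[CH2:2]`, O1, C2, C4, C9, C7 and C5 form a ring of six atoms, a boat.

B: Take the reactant as drawn. What hangs on C5?

A: C5 carries three groups: the tert-butoxy group, O1, and C7, a methylene end joined to it by a double bond.

B: And beyond O1?

A: O1 is bonded to the methylene carbon C2, C2 to C4, and C4 carries a double bond to C9, a second methylene end. So the six atoms stand in an open chain with C7 at one end and C9 at the other.

B: Which bond must form, then?

A: C7-C9 forms, joining the two ends of that chain.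

B: And which bond is lost?

A: O1-C2 breaks in the same step, so O1 stays with C5 alone and the three carbons C2, C4 and C9 end up bound to C7 through C9.

B: What happens to the two double bonds?

A: C7-C5 drops to a single bond and C5-O1 rises to a double bond, so C5 becomes a carbonyl carbon. C4-C9 drops to a single bond and C2-C4 rises to a double bond, so C2 becomes the new methylene end.

B: Then what does the product look like?

A: It is `[CH2:2]=[CH:4][CH2:9][CH2:7][C:5](=[O:1])OC(C)(C)C`, a tert-butyl ester: C5 keeps the tert-butoxy group, and C7 and C9 stand as two methylene groups between C5 and the vinyl group of C4 and C2.

B: Each number in a solvent rests on single points at the gas-phase geometries, in electronic energy at B3LYP-D3(BJ)/def2-SVP, and is set against the gas phase; the barrier is counted from the minimum at the reactant end of the path; up to 0.5 kcal/mol counts as about the same.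

A: The calculation finds a barrier of 21.6 kcal/mol in the gas phase.

B: With the conductor-like model, acetonitrile lowers the barrier by 0.2 kcal/mol; toluene lowers it by 0.1 kcal/mol: both count as about the same as in the gas phase.

A: With SMD, acetonitrile lowers the barrier by 0.1 kcal/mol; toluene lowers it by 0.2 kcal/mol: both count as about the same as in the gas phase.

B: The conductor-like model and SMD lie within 0.5 kcal/mol of each other in the barrier, for each solvent.

A: By charge is meant the IAO charge.

B: The labelled atoms are O1, C2, C4, C5, C7 and C9 of the chain as drawn: C7-C9 forms, O1-C2 breaks, C5-O1 rises to a double bond, C2-C4 rises to a double bond, C7-C5 drops to a single bond, and C4-C9 drops to a single bond.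

A: At the transition state the labelled atoms bear 0.11 e more charge, signs aside, than at the reactant end of the path.

B: Take 100 steps computed alike whose labelled atoms bear over 0.10 e more charge, signs aside, at the transition state: acetonitrile in the conductor-like model lowers the barrier in 71 of them, leaves it about the same in 20 and raises it in 9; this step is among the 20 with about the same barrier; in SMD acetonitrile leaves this step's barrier about the same.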